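Which atoms make up the ring in which the bonds change? At the saddle point of `C[C:9](N)([C:7](N)=[O:2])[C:3](N)=O>>C/[C:9](N)=[C:7](/N)[O:2][C:3](N)=O` the reacting atoms C9, C7, O2 and C3 form a ring of four atoms. A carbon-oxygen bond forms, a carbon-carbon bond breaks, a carbon-carbon single bond becomes a double bond and a carbon-oxygen double bond becomes a single bond: this pattern the step shares with the other members of its class, steps that start from one molecule, all from two public data sets, all recomputed at one level. The sorting looks at the changing bonds and at which of them share an atom, at nothing beyond in the molecule; the members hold up to 10 non-hydrogen atoms.

What is the starting molecule? The reactant `C[C:9](N)([C:7](N)=[O:2])[C:3](N)=O` is one neutral molecule built round C9, a carbon with four single bonds: to a methyl group, to an amino group and to the two amide carbons C7 and C3.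

What stands on those two amide carbons? C7 bears an amino group and its double bond to O2. C3 bears an amino group and a double bond to an oxygen atom of its own, which lies outside the reacting atoms. As drawn, O2 and C3 are joined through C7 and C9 by a path of three bonds.

Which bonds change between these atoms? C9-C3 breaks and C3-O2 forms. C9-C7 rises to a double bond and C7-O2 drops to a single bond.

What is new in the product? In `C/[C:9](N)=[C:7](/N)[O:2][C:3](N)=O` O2 is an oxygen bridge between C7 and C3, and C9 and C7 share a double bond. Beside that double bond, C9 now bears the methyl and amino groups, and C7 bears its amino group and O2. C3 now bears O2, its amino group and its doubly bound oxygen, and it has no carbon neighbour.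

In this class one molecule passes through the saddle point; its barriers here are measured from the minimum at the reactant end of the path, at B3LYP-D3(BJ)/def2-SVP, on that level's own geometries and harmonic frequencies, the gas ideal at 1 atm, 298.15 K. A Gibbs free energy of activation adds to the electronic barrier the changes in zero-point energy, thermal enthalpy and, times minus the temperature, entropy. This step's barrier: 71.9 kcal/mol in electronic energy, 69.5 kcal/mol in free energy; the correction is -2.4 kcal/mol. -0.1 kcal/mol is the entropy term by itself: translation and nearly all rotation of the single molecule carry through to the saddle point unchanged. Four in five of 244 counted steps of the class show a correction from -3.2 kcal/mol to -0.4 kcal/mol, median -1.8 kcal/mol; this step's correction lies inside that range. Taking 1.8 kcal/mol off the electronic barrier of each of these steps gave the one in free energy to within 1.4 kcal/mol in at least four cases in five: the margin to keep. On this step the rule predicts 70.1 kcal/mol, the calculation finds 69.5 kcal/mol, 0.6 kcal/mol away, inside the margin.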